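`N#Cc1cccc([N:1]=[N+:5]=[N-:8])c1.CO/[CH:3]=[CH:9]/C`

We begin with the ring in which the bonds change: five atoms, namely N1, N5, N8, C3 and C9. Here is the step as drawn on our board: `N#Cc1cccc([N:1]=[N+:5]=[N-:8])c1.CO/[CH:3]=[CH:9]/C>>CO[C@H:3]1[N:8]=[N:5][N:1](c2cccc(C#N)c2)[C@@H:9]1C`. The step drawn here, read from left to right, is a 1,3-dipolar cycloaddition of an azide to an alkene. Partner A is `N#Cc1cccc([N:1]=[N+:5]=[N-:8])c1`, which bears N1, N5 and N8, and partner B is `C/[CH:9]=[CH:3]/OC`, which bears C3 and C9.

Let us read off what has to happen. Two bonds form, N1-C9 and N8-C3, and they tie the two molecules into the new ring. C9-C3 drops to a single bond, and N1-N5 drops to a single bond as well. N5-N8 is drawn as a double bond on both sides of the arrow. Now the neighbours of the reacting atoms: a methoxy group sits on C3, a methyl group sits on C9, and a benzene ring bearing a cyano group sits on N1. N8 carries no group at all, and N5 stands between the other two nitrogens.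

That leaves several open questions. How close are the reacting atoms at the saddle point, how far has each new bond come, which partner gives electrons, and what does the climb cost?

We start with the distances. The optimised saddle point has 2.17 Å for N1-C9 and 2.17 Å for N8-C3 at the transition state, and the ring at the far end of the path has an N1-C9 distance of 1.47 Å at the product end of the path and an N8-C3 distance of 1.49 Å.

Distances alone leave us short of a measure of progress, so we need a definition. Here, the bond orders are of Wiberg's kind, in the IAO basis and the charges are IAO charges, at B3LYP-D3(BJ)/def2-SVP. The saddle point carries a bond order of 0.30 for N1-C9 at the transition state and a bond order of 0.34 for N8-C3. On average the two forming bonds stand at 34% of their change in bond order. For the bonds already present, the same structure has a bond order of 1.45 for C9-C3, a bond order of 1.36 for N1-N5 and a bond order of 2.06 for N5-N8. The saddle point is early, and the path runs in one stage.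

Which way does charge move between the two molecules? Partner B has given up 0.19 e of charge at the transition state. Turning to the frontier orbitals, the gap from the HOMO of partner B to the LUMO of partner A at B3LYP-D3(BJ)/def2-SVP, 3.8 eV, is smaller than the gap from the HOMO of partner A to the LUMO of partner B at B3LYP-D3(BJ)/def2-SVP, 7.8 eV.

How high is the climb, then? The level is ωB97M-V/def2-TZVP//B3LYP-D3(BJ)/def2-SVP in the gas phase, the energies are given in electronic energy and a barrier is counted from the separated molecules, unless something else is named. The calculation arrives at a 21.9 kcal/mol barrier above the separated molecules, in electronic energy at ωB97M-V/def2-TZVP//B3LYP-D3(BJ)/def2-SVP in the gas phase. And where does the step end? In the calculation the new ring stands at a -32.0 kcal/mol reaction energy between the separate, relaxed molecules of the two sides, in electronic energy at ωB97M-V/def2-TZVP//B3LYP-D3(BJ)/def2-SVP in the gas phase.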